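`FC(F)(F)OC[C@@:5]1([Cl:6])[N:3]=[N:2]1`

A: Start with what is drawn. The molecule holds a three-membered ring of one carbon and two nitrogens, with a double bond between the two nitrogens.

B: And what sits on the ring carbon?

A: C5 carries the chlorine Cl6 and a methylene group. That methylene group bears the trifluoromethoxy group through its oxygen. The step as drawn is `FC(F)(F)OC[C@@:5]1([Cl:6])[N:3]=[N:2]1>>FC(F)(F)OC[C:5][Cl:6].[N:3]#[N:2]`.

A: As drawn, from left to right, this step is a loss of dinitrogen from a diazirine to a carbene.

B: Which bonds have to go?

A: C5-N3 and C5-N2 break. N3 and N2 end up as a separate molecule, while C5 keeps Cl6 and the methylene group.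

B: How high is the climb to the saddle point, then? Does one number serve for every kind of energy? And from where do we count?

A: Let us fix the convention: barriers are counted from the reactant at its lowest located minimum; unless something else is named they are given in electronic energy, in the gas phase, at ωB97M-V/def2-TZVP//B3LYP-D3(BJ)/def2-SVP.

B: On that footing, what is the barrier?

A: The calculation gives a 31.4 kcal/mol barrier in electronic energy above the reactant at its lowest located minimum at ωB97M-V/def2-TZVP//B3LYP-D3(BJ)/def2-SVP in the gas phase.

B: Now bring in the zero-point energy.

A: With that term, the step has a 29.1 kcal/mol barrier in electronic energy with zero-point energy above the reactant at its lowest located minimum at ωB97M-V/def2-TZVP//B3LYP-D3(BJ)/def2-SVP in the gas phase. Beside it, going from electronic energy to electronic energy with zero-point energy at B3LYP-D3(BJ)/def2-SVP in the gas phase lowers the barrier, counted from the reactant at its lowest located minimum, by 2.3 kcal/mol.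

B: What is the next term?

A: The enthalpy of activation is the difference in heat content between the saddle point and the reactant, with vibrational and thermal energy included.

A: For this step, the calculation arrives at a 29.3 kcal/mol barrier in enthalpy above the reactant at its lowest located minimum at ωB97M-V/def2-TZVP//B3LYP-D3(BJ)/def2-SVP in the gas phase.

B: And the free energy?

A: The harmonic treatment yields a 29.8 kcal/mol barrier in free energy (harmonic, 1 atm) above the reactant at its lowest located minimum at ωB97M-V/def2-TZVP//B3LYP-D3(BJ)/def2-SVP in the gas phase. Beside it, going from electronic energy to free energy (harmonic, 1 atm) at B3LYP-D3(BJ)/def2-SVP in the gas phase lowers the barrier, counted from the reactant at its lowest located minimum, by 1.6 kcal/mol.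

B: What happens with the low modes?

A: Treated after Grimme, they give a 29.3 kcal/mol barrier in free energy (low modes after Grimme, 1 atm) above the reactant at its lowest located minimum at ωB97M-V/def2-TZVP//B3LYP-D3(BJ)/def2-SVP in the gas phase.

B: That leaves the standard state.

A: The harmonic treatment there comes to a 29.8 kcal/mol barrier in free energy (harmonic, 1 M) above the reactant at its lowest located minimum at ωB97M-V/def2-TZVP//B3LYP-D3(BJ)/def2-SVP in the gas phase. The treatment after Grimme comes to a 29.3 kcal/mol barrier in free energy (low modes after Grimme, 1 M) above the reactant at its lowest located minimum at ωB97M-V/def2-TZVP//B3LYP-D3(BJ)/def2-SVP in the gas phase.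

B: From where else can the count start?

A: The path has a minimum of its own at the reactant end. Counted from there, the step has a 31.5 kcal/mol barrier in electronic energy above the minimum at the reactant end of the path at ωB97M-V/def2-TZVP//B3LYP-D3(BJ)/def2-SVP in the gas phase.

B: And where does the step lead?

A: The path shows an 8.5 kcal/mol reaction energy in electronic energy between the minima at the two ends of the path at B3LYP-D3(BJ)/def2-SVP in the gas phase.

A: The path carries a 3.7 kcal/mol reaction energy in electronic energy between the minima at the two ends of the path at ωB97M-V/def2-TZVP//B3LYP-D3(BJ)/def2-SVP in the gas phase.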